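Which bonds have to be made, and which change, in `O=[C:2]=[CH:3]Cl.C[C:5](F)=[C:6]=O>>C[C@@:5]1(F)[C:2](=O)[C@@H:3](Cl)[C:6]1=O`?

As drawn, from left to right, this step is a [2+2] cycloaddition of two ketenes to a cyclobutane-1,3-dione.

C3-C6 and C2-C5 are the new bonds, each joining a carbon of one ketene to a carbon of the other. C3-C2 drops to a single bond, and C5-C6 drops to a single bond.

What are the two molecules on the left? In the first ketene, C2 is the carbonyl carbon, and C3 at its other end carries a chlorine and a hydrogen. In the second, C6 is the carbonyl carbon, and C5 carries a methyl group and a fluorine.

What stands on the right? The product is one molecule with a ring of four carbon atoms. C2 and C6 are its two ketone carbons, joined through C3 on one side and through C5 on the other. C3 and C5 are drawn as stereocentres, each with a defined configuration.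

All energies are electronic energies in the gas phase; a reaction energy is the difference between the separate, relaxed molecules of the two sides; both levels are run on one set of geometries, from B3LYP-D3(BJ)/def2-SVP. The reaction energy of this step is -33.7 kcal/mol at B3LYP/def2-SVP, -39.5 kcal/mol at B3LYP-D3(BJ)/def2-SVP, a shift of -5.8 kcal/mol. For this class (52 counted steps), the shift has a median of -7.3 kcal/mol, eight of ten from -7.9 kcal/mol to -5.2 kcal/mol; this step is among those counted and lies inside that span. Given a further step of the class, its reaction energy at B3LYP/def2-SVP less 7.3 kcal/mol stands for the one at B3LYP-D3(BJ)/def2-SVP, give or take 2.1 kcal/mol, that span's farthest reach from its median; the margin tells how well the one level can stand in for the other in this class, not how accurate either is. Applied to this step, the rule turns -33.7 kcal/mol into -41.0 kcal/mol (less 7.3 kcal/mol), where B3LYP-D3(BJ)/def2-SVP gives -39.5 kcal/mol, a gap of 1.5 kcal/mol, inside the margin.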